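Every bond stays in place on both sides of this step, and start and end share one drawing: `[C:3]([NH:5][c:4]1c(cc(/C=C\c2cc3no[n+](c3cc2)[O-])c[cH:1]1)[N+]([O-])=O)(=[O:7])[CH3:2]`. The nitro-bearing benzene ring, the alkene bridge and the fused furoxan system all remain as drawn; the furoxan ring holds nitrogen atoms on either side of a ring oxygen, and one of those nitrogens carries a further oxygen. The motion is a turn around the bond from carbon to nitrogen of an N-aryl amide. The axis C3-N5 joins the acetyl carbon C3, which carries the methyl carbon C2 and the carbonyl oxygen O7, to the nitrogen N5, which carries H5 and the ring carbon C4. C4 sits between C1, a ring carbon bearing hydrogen, and the ring carbon bearing the nitro group, while the alkene bridge stands opposite C4 on the same ring. The energies and structures are those of a neural network potential named OrbMol v2. The methyl group and O7 stay on C3, and the aryl group and H5 stay on N5; only their relation around the axis is open. Which substituent of N5 faces O7 at each end? How far does C3-N5 stretch once the turn is under way? Does N5 keep its bonds in one plane, and does the ring follow the turn about N5-C4? What does the turn cost, and do the two ends lie at equal energy?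

In the first minimum C4 stands on the side of O7, and in the second minimum H5 does. The torsions give this as angles. In the first minimum the torsion angle O7-C3-N5-C4 is about 0°, at the saddle point -76°, in the second minimum about -175°, and the torsion O7-C3-N5-H5 goes from about 180° through 75° at the saddle point to about 15°. At the saddle point C4 and H5 straddle the carbonyl plane and lean toward O7. The potential was trained to match ωB97M-V/def2-TZVPD. The bond lengths follow. C3-N5 runs from 1.38 Å in the first minimum to 1.45 Å in the transition structure and to 1.39 Å in the second minimum. At the saddle point C3-O7 reads 1.20 Å; it is 1.21 Å in the first minimum and 1.21 Å in the second minimum, and C3-C2 moves from 1.51 Å through 1.50 Å in the transition state to 1.51 Å. The reading then passes to the nitrogen and its ring. The angle sum at N5 goes from 360° in the first minimum to about 355° at the transition state and to 360° in the second minimum. The twist about N5-C4 (zero when flat) reads about 15° at the saddle, against about 5° in the first minimum and about 40° in the second minimum. The energies come last. The scale is gas-phase electronic energy, from the first minimum. The turn has a barrier of 14.8 kcal/mol. The path was followed from one initial conformer. The step ends 5.6 kcal/mol above its start, leaving a return barrier of 9.2 kcal/mol. Only one of the two ways over the top was calculated.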